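`[CH:5]1([c:3]2cc(-c3nc(N[C@H](c4ccccc4)C)ncc3)c(-c3cc(C(F)(F)F)ccc3)nn2)[CH2:7][CH2:4][N:2]([C:8]([C:9](C)=O)=O)[CH2:1][CH2:6]1`

The part that moves is the saturated ring C4-C7-C5-C6-C1-N2, drawn here within the whole molecule: `[CH:5]1([c:3]2cc(-c3nc(N[C@H](c4ccccc4)C)ncc3)c(-c3cc(C(F)(F)F)ccc3)nn2)[CH2:7][CH2:4][N:2]([C:8]([C:9](C)=O)=O)[CH2:1][CH2:6]1`. The motion is a piperidine ring moving out of its chair. C1 and C4 flank the ring nitrogen N2, while C6 and C7 flank C5, the carbon across the ring from that nitrogen. N2 carries C8, a carbonyl carbon, which makes it an amide nitrogen. C8 is bonded in turn to C9, a ketone carbon bearing a methyl group. C5 keeps a hydrogen and carries C3, a carbon of a pyridazine ring, and C3 is bonded to a ring nitrogen of that aromatic system. Further around the pyridazine sit a pyrimidine, whose amino group bears a chiral phenylethyl unit, and a phenyl ring with a trifluoromethyl group. C1, C4, C6 and C7 are methylene carbons and carry hydrogens alone. OrbMol v2 (a neural network potential) produced both energies and geometries.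

The drawing leaves these matters open. Which chair is the starting point, the one with C3 equatorial on C5 or the one with C3 axial? What shape does the ring reach on leaving it? Does N2 stay trigonal along the way? How far does the amide tilt about C8-N2? How does the pucker of the ring vary between the three points? What does the passage cost?

The chair is the one in which C3 on C5 is equatorial. From the chair the ring passes to a twist-boat. The angle sum at N2 reads 360° at the top of the barrier, against about 360° in the chair and about 360° in the twist-boat. The tilt about C8-N2, counted from flat, is about 5° at the top of the barrier. At the top of the barrier the total pucker of the ring comes to 0.56 Å; it is 0.56 Å in the chair and 0.75 Å in the twist-boat.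

Counting starts at the first minimum, in gas-phase electronic energy, save where noted. On this scale the passage has a barrier of 9.8 kcal/mol in electronic energy. The path was traced from one initial conformer. Counted from the start, the final form is 5.5 kcal/mol higher in electronic energy. The twist-boat then faces a return barrier of 4.3 kcal/mol in electronic energy. The potential mimics ωB97M-V with def2-TZVPD. Thermal terms give 9.7 kcal/mol as the free energy of activation at 298 K (Grimme's treatment of low modes), and in free energy at 298 K the end lies at 5.5 kcal/mol against the start. Other ways out of this chair, and the other chair, were not computed.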